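Start with the groups on the reacting atoms, and read them off the drawing: `CC[C:2](=[O:8])/[CH:6]=[C:4](/C)[O:9][C:7](=O)N(C)C>>CC/[C:2]([O:8][C:7](=O)N(C)C)=[CH:6]/[C:4](C)=[O:9]`. What sits on C2 in the reactant? You find an ethyl group and O8, a carbonyl oxygen, so this end of the molecule is a ketone. What sits on C4? You find a methyl group and O9, and O9 is a single-bonded oxygen that links C4 to C7. And C7 itself? It bears a carbonyl oxygen of its own and a dimethylamino group. Between C2 and C4 stands C6, which carries one hydrogen and no other group; it is singly bonded to C2 and doubly bonded to C4.

As drawn, from left to right, this step is a 1,5-shift of an acyl group between the two oxygens of an enol ester of a 1,3-dicarbonyl compound.

So what do you have to change to get from the left side to the right side? Keep your eye on C7. One bond forms, O8-C7, and one bond breaks, O9-C7. Now look at the chain that runs from one oxygen to the other: O8, C2, C6, C4, O9. Its five atoms stay joined in that order, and four of its bonds change their order. C2-C6 rises to a double bond, and C4-O9 rises to a double bond. O8-C2 drops to a single bond, and C6-C4 drops to a single bond.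

What, then, does the product look like? C4 now bears the methyl group and O9 as a carbonyl oxygen, so the ketone sits at this end of the chain. C2 still bears the ethyl group, and O8, now single-bonded, links C2 to C7. C6 keeps its hydrogen and is now doubly bonded to C2. And what has C7 kept? Its carbonyl oxygen and its dimethylamino group stay on it from one side of the arrow to the other. Both molecules hold the same atoms, and each has one ketone end and one ester end. Lay the two side by side and those ends have traded places: in the reactant the ketone carbon bears the ethyl group, in the product it bears the methyl group.

At B3LYP-D3(BJ)/def2-SVP in the gas phase: electronic energies, counted from the minimum at the reactant end of the path; a bond's progress is the share made of its change in Wiberg bond order between the path's two ends. The barrier comes to 21.2 kcal/mol, the reaction energy to +0.4 kcal/mol. The saddle point in numbers: O8-C7 1.76 Å (bond order 0.45) and O9-C7 1.81 Å (bond order 0.41). On the mean the two forming and breaking bonds have come 52% of their way at the saddle point; the 73 steps of its class computed alike show a median of 50%, eight of ten between 49% and 51%: this step lies at the upper edge of that span, within a point of its end. Cut in two at their median reaction energy, +0.3 kcal/mol, these steps stand so: the half with the lower reaction energies has its saddle points at a median of 50%, the other half at 51%: within a point of each other: in this class the two halves do not part; this step is of the half with the higher reaction energies. Over 87 classes computed alike the classes' saddle points lie at a median of 27% in the most downhill third of the classes, by their median reaction energies (-107.9 kcal/mol to -31.5 kcal/mol), of 39% in the middle third and of 51% in the third at the uphill end (-9.5 kcal/mol to +39.7 kcal/mol); this step's class, at +0.3 kcal/mol, stands in the last third; for related steps textbooks know this direction, the more downhill the earlier the saddle point, as the Hammond postulate. Within one point of the median of this step's class: there lie eight of ten or more of its steps, and so much a next step of the class has to allow for.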